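Two bonds have to change in `C[SiH:1](C)[C:9](c1cccc(Cl)c1)=[O:6]>>C[SiH:1](C)[O:6][C:9]c1cccc(Cl)c1`: Si1-O6 forms and Si1-C9 breaks. The step drawn here, read from left to right, is a 1,2-shift of silicon from carbon to oxygen in an acylsilane. The three reacting atoms are the silicon atom Si1, the carbon atom C9 and the oxygen atom O6. In the reactant, C9 is a carbonyl carbon. It holds O6 by a double bond, and its two further bonds go to Si1 and to a ring carbon of a chlorophenyl group. O6 is a terminal atom here, bonded to C9 alone. Besides its bond to C9, Si1 bears two methyl groups and one hydrogen atom, so a dimethylsilyl group sits on the carbonyl carbon. The benzene ring has six carbon atoms. Its chlorine atom stands meta to the ring carbon that holds C9.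

In the product, the same atoms are connected differently. Si1 keeps its two methyl groups and its hydrogen atom, and its fourth bond now goes to O6. O6 has become a bridging atom, with one bond to Si1 and one to C9. C9-O6 drops to a single bond. C9 keeps its link to O6 and its link to the chlorophenyl ring, and these two bonds are all that it has as drawn. It carries no hydrogen atom. The product is therefore a carbene, with C9 as the carbene carbon, and its two neighbours are the siloxy oxygen O6 and the ring carbon. The chlorine atom and the two methyl groups stand in both structures exactly as they were placed. Neither structure carries a formal charge. One molecule enters the step and one leaves it, and the two are isomers. Read from left to right, the step takes a carbonyl compound with silicon on carbon to a carbene with silicon on oxygen.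

How far a bond has come means the share that it has made of its change in Wiberg bond order between the path's two ends; energies are electronic, at B3LYP-D3(BJ)/def2-SVP, in the gas phase, counted from the minimum at the reactant end of the path. The step has a barrier of 36.5 kcal/mol and a reaction energy of +30.8 kcal/mol. At the saddle point Si1-O6 measures 1.86 Å (bond order 0.42) and Si1-C9 measures 2.05 Å (bond order 0.49). On the mean the two forming and breaking bonds have come 52% of their way at the saddle point; the 56 steps of its class computed alike show a median of 53%, eight of ten between 50% and 61%: this step lies inside that span. Cut in two at their median reaction energy, +31.7 kcal/mol, these steps part so: the less uphill half has its saddle points at a median of 51%, the other half at 57%: in this class the bonds have come less far at the saddle points of the less uphill steps; this step is of the less uphill half. Three classes, computed alike and ordered by their median reaction energies, each with that median and, behind it, the median of how far the bonds have come at its saddle points: a diimide reduction of an alkene, 231 steps: -71.4 kcal/mol, 21%; a transfer of two hydrogens from an amine borane to an imine, 82 steps: -20.6 kcal/mol, 38%; this step's class, 56 steps: +31.7 kcal/mol, 53%. Within 8 points of the median of this step's class: there lie eight of ten or more of its steps, and so much a next step of the class has to allow for; less far the less uphill that next step is. On the same geometries the more reliable ωB97M-V/def2-TZVP gives this step a barrier of 29.5 kcal/mol and a reaction energy of +24.1 kcal/mol. At ωB97M-V/def2-TZVP the median reaction energy for this step's class would be about +25 kcal/mol in place of +31.7 kcal/mol.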